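Two bonds have to form and two have to break in `[H]/[N:6]=[CH:7]\C=C.C=[N:4][CH:1](C)[CH3:3]>>C[CH:1]=[CH2:3].C=C[CH:7]([N:4]=C)[NH2:6]`: N4-C7 and H3-N6 form, C3-H3 and C1-N4 break. Two further bonds change their order as drawn: C7-N6 drops to a single bond, and C1-C3 rises to a double bond.

The atoms sit on two partners. In `[H]/[N:6]=[CH:7]\C=C`, N6 is doubly bonded to C7, N6 bears one hydrogen, and C7 bears a vinyl group. In `C=[N:4][CH:1](C)[CH3:3]`, N4 is doubly bonded to a methylene end and singly bonded to C1; C1 bears a methyl group and C3, and C3 is a methyl carbon that holds H3, the hydrogen that has to travel. N4 moves from C1 over to C7, and H3 moves from C3 over to N6. At the transition state the reacting atoms form a ring of six atoms: N4, C7, N6, H3, C3 and C1, in that order around the ring.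

Three things are open. Where along the path does the transition state lie, and how high does it stand? Does the path pause at an intermediate? And do the bonds change together or one after the other?

Numbers need a common footing before the path can be followed. Here barriers are counted from the complex of the two partners; unless something else is named they are given in electronic energy, in the gas phase, at B3LYP-D3(BJ)/def2-SVP. For the bonds, charges are IAO charges and bond orders are Wiberg bond orders in the IAO basis.

The path can be entered at a point where four distances tell the story: N4 to C7, H3 to N6, C3 to H3 and C1 to N4. 24% into the stretch of the path in which the bonds change, the electronic energy at B3LYP-D3(BJ)/def2-SVP in the gas phase stands at 43.8 kcal/mol above the complex of the two partners; N4-C7 is 1.72 Å long (bond order 0.51), H3-N6 is 2.13 Å long (0.03), C3-H3 is 1.09 Å long (0.92), C1-N4 is 1.47 Å long (0.96).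

Now the top of the climb. Where does it lie? The transition state lies at 61% of the stretch of the path in which the bonds change, and judged by how far the bond changes have come, the transition state is central. How high is it? The saddle point carries a barrier in electronic energy above the complex of the two partners at B3LYP-D3(BJ)/def2-SVP in the gas phase that comes to 68.0 kcal/mol. Beside it stands a barrier in electronic energy above the complex of the two partners at ωB97M-V/def2-TZVP//B3LYP-D3(BJ)/def2-SVP in the gas phase that comes to 68.6 kcal/mol.

Does the path pause at an intermediate on the way over? The path runs in two stages through a single transition state, with no minimum between them.

That leaves the sequence of the bonds. Set N4-C7, the bond between the two partners, against each of the other three. Along the path N4-C7 changes before H3-N6, along the path C3-H3 lags behind N4-C7, and along the path C1-N4 lags behind N4-C7. Now the two bonds at H3, which has to leave C3 and arrive at N6. Along the path C3-H3 and H3-N6 change together.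

Where on the stretch does each bond reach the middle of its change? N4-C7 is half changed at 23% of the stretch of the path in which the bonds change, and C1-N4 is half changed at 73% of that stretch. For the two bonds at H3, C3-H3 is half changed at 60% of that stretch, and H3-N6 is half changed at 60% of that stretch. And at the saddle point itself, how do the bonds stand against one another? N4-C7 is further along than C3-H3 at the transition state, and C3-H3 is further along than C1-N4 at the transition state.

Beyond the transition state, the eye goes to H3-N6, which has to form, and to C1-N4 and C3-H3, which have to break. Take the same four distances once more, at a point in the closing part of the stretch. 99% into the stretch of the path in which the bonds change, the electronic energy at B3LYP-D3(BJ)/def2-SVP in the gas phase stands at 37.1 kcal/mol above the complex of the two partners; N4-C7 is 1.44 Å long (bond order 0.98), H3-N6 is 1.02 Å long (0.88), C3-H3 is 2.05 Å long (0.04), C1-N4 is 2.13 Å long (0.14). At 99% of that stretch the path is not yet at its end: the energy there lies 25.8 kcal/mol above the minimum at the product end of the path. The calculation gives a reaction energy of 11.3 kcal/mol in electronic energy between the minima at the two ends of the path at B3LYP-D3(BJ)/def2-SVP in the gas phase.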